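Let us begin with what the forecaster can see: the drawn structures, the list of bonds that change, the level, the medium and the question asked. No number of the calculation reaches it. We write the reaction on the board: `CN[CH:2]=[O:9].C[O:1][N:3](C)[CH3:4]>>CN[CH:2]([OH:9])[O:1]C.C[N:3]=[CH2:4]`. Partner A is `CN[CH:2]=[O:9]`, which bears C2 and O9, and partner B is `C[O:1][N:3](C)[CH3:4]`, which bears O1, N3, C4 and H4.

The drawing tells us what has to happen. O1-C2 forms and H4-O9 forms, while C4-H4 breaks and N3-O1 breaks. C2-O9 drops to a single bond and C4-N3 rises to a double bond. The reacting atoms H4, O9, C2, O1, N3 and C4 form a ring of six atoms at the transition state.

The forecaster reasoned that N3-O1 would be a weak link and would cost comparatively little to cleave. It reasoned that the nitrogen next to C2 would deactivate the carbonyl of partner A toward nucleophiles. The forecaster expected O1 to be a poor nucleophile, with its methyl group and its bond to nitrogen. The forecaster assumed that moving a hydrogen off carbon in a cyclic step would demand considerable bond reorganization. The forecaster judged these costs against one another and settled on one figure for the barrier. The forecaster expected the hydrogen transfer to be well along at the saddle point, with C4-H4 clearly stretched. The forecaster pictured O1-C2 as still long at that point, since the weak N3-O1 bond should loosen early. It reasoned that O1 would need only a loose contact with C2 to set the ring. The forecaster concluded that the transition state would be neither clearly reactant-like nor product-like, and that it would be central.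

Now we open the calculation. The saddle point carries a single imaginary frequency of 1487i cm-1. Of the stretching of the four forming and breaking bonds in the imaginary mode, C4-H4 makes up 51%, and of the stretching of the four forming and breaking bonds in the imaginary mode, H4-O9 makes up 48%. For the two bonds to O1, of the stretching of the four forming and breaking bonds in the imaginary mode, O1-C2 makes up 0%, and of the stretching of the four forming and breaking bonds in the imaginary mode, N3-O1 makes up 1%.

We turn to the hydrogen on C4, where the path starts with C4-H4 measuring 1.10 Å at the reactant end of the path and arrives at C4-H4 measuring 1.36 Å at the transition state. The forecast of 1.32 Å for C4-H4 came out 0.04 Å too short, which counts as a hit.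

For the new bond at C2, the path ends with O1-C2 measuring 1.45 Å at the product end of the path, and the saddle point has O1-C2 measuring 2.08 Å at the transition state. The forecast of 1.95 Å for O1-C2 came out 0.13 Å too short, which counts as a hit.

Across the ring, the optimised structures have N3-O1 measuring 1.43 Å at the reactant end of the path and then N3-O1 measuring 2.00 Å at the transition state. At O9 the hydrogen sits with H4-O9 measuring 1.24 Å and ends with H4-O9 measuring 0.99 Å at the product end of the path.

Lengths alone leave us short of a yardstick, so we bring one in. The charges are IAO charges and the bond orders are of Wiberg's kind, in the IAO basis, at B3LYP-D3(BJ)/def2-SVP. At the saddle point, the bond order of O1-C2 at the transition state, 0.25, is smaller than that of H4-O9, 0.41, and the bond order of C4-H4 at the transition state, 0.43, and that of N3-O1, 0.42, are about the same. For the two bonds that change order, we write down a bond order of 1.37 for C2-O9 at the transition state and a bond order of 1.39 for C4-N3.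

Let us put two charges on the board, each at both places. On O1 the path carries -0.34 e on O1 at the reactant end of the path and then -0.51 e on O1 at the transition state. On H4 it carries 0.16 e on H4 at the reactant end of the path and then 0.28 e on H4 at the transition state.

Now the progress of each bond. O1-C2 has made 28% of its change in bond order, and at the transition state, N3-O1 is further along than O1-C2. H4-O9, C4-H4 and N3-O1 are about equally far along at the transition state. Along the path the bonds change in one stage. On average the four forming and breaking bonds stand at 48% of their change in bond order at the transition state, with a synchronicity of 0.86 at the transition state. The blind forecast that the transition state would be central holds: this is a central transition state.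

The frontier orbitals of the two partners go up on the board next. The gap from the HOMO of partner A to the LUMO of partner B at B3LYP-D3(BJ)/def2-SVP, 8.5 eV, is larger than the gap from the HOMO of partner B to the LUMO of partner A at B3LYP-D3(BJ)/def2-SVP, 6.9 eV.

That leaves the energies. Unless something else is named, an energy here is an electronic energy at ωB97M-V/def2-TZVP on geometries from B3LYP-D3(BJ)/def2-SVP in the gas phase, and a barrier is counted from the complex of the two partners. The step comes with a reaction energy in electronic energy between the minima at the two ends of the path at ωB97M-V/def2-TZVP//B3LYP-D3(BJ)/def2-SVP in the gas phase that comes to -13.3 kcal/mol. How high is the climb? On the geometries optimised at B3LYP-D3(BJ)/def2-SVP, the saddle point's and those of the minima on both sides, the barrier in electronic energy above the complex of the two partners in the gas phase comes to 52.3 kcal/mol at B3LYP-D3(BJ)/def2-SVP, 64.0 kcal/mol at M06-2X/def2-TZVP and 61.7 kcal/mol at ωB97M-V/def2-TZVP. The blind forecast of 37.0 kcal/mol for the barrier in electronic energy above the complex of the two partners at ωB97M-V/def2-TZVP//B3LYP-D3(BJ)/def2-SVP in the gas phase came out 24.7 kcal/mol too low.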